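On the board we have `Fc1ccccc1[C:3]#[N+:1][S-:6].C[C:7](C=O)=[CH2:8]>>C[C@@:7]1(C=O)[C:3](c2ccccc2F)=[N:1][S:6][CH2:8]1`. Let us read the left side atom by atom, starting from the reacting atoms themselves. C3 carries a phenyl group with a fluorine on the ring carbon next to the point of attachment, and C3 is drawn with a triple bond to N1. N1 bears a formal plus charge. Its other neighbour is S6, which bears a formal minus charge and is bonded to nothing else. So this molecule has two reacting ends, C3 and S6, with N1 between them.

In the second molecule, C7 and C8 are joined by a double bond. C8 is a methylene end, with two hydrogens and no other group. C7 carries a methyl group and a formyl group, so both substituents of this alkene stand on one carbon.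

As drawn, from left to right, this step is a 1,3-dipolar cycloaddition of a nitrile sulfide to an alkene.

Now the right side. The drawn product holds a five-membered ring. Its ring atoms, in order, are C3, N1, S6, C8 and C7. Two bonds form, C3-C7 and S6-C8, so the substituted carbon C7 pairs with C3 and the methylene end C8 pairs with S6. C3-N1 drops to a double bond, and C7-C8 drops to a single bond. The fluorinated phenyl group stays on C3, and the methyl and formyl groups stay on C7, which now has four carbon neighbours.

Some things are open at this stage. Where along the path does the transition state lie? How high is it? And do C3-C7 and S6-C8 change together or one after the other?

To follow the reaction along its path we need energies and bond orders. Barriers are counted from the complex of the two partners; unless something else is named they are given in electronic energy, in the gas phase, at B3LYP-D3(BJ)/def2-SVP. The bond orders are of Wiberg's kind, in the IAO basis.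

Now we put our eyes on the two new bonds, C3-C7 and S6-C8: at 3% of the stretch of the path in which the bonds change the electronic energy at B3LYP-D3(BJ)/def2-SVP in the gas phase is 3.4 kcal/mol above the complex of the two partners, with C3-C7 at 2.89 Å (bond order 0.02), S6-C8 at 2.91 Å (0.09).

Next we turn to the top of the climb. Where does the transition state lie? The transition state comes at 50% of the stretch of the path in which the bonds change, and judged by how far the bond changes have come, the transition state is early. The height of that saddle point comes out as a barrier of 11.5 kcal/mol in electronic energy above the complex of the two partners at B3LYP-D3(BJ)/def2-SVP in the gas phase, beside a barrier of 13.2 kcal/mol in electronic energy above the complex of the two partners at ωB97M-V/def2-TZVP//B3LYP-D3(BJ)/def2-SVP in the gas phase.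

How many stages does the path have? The path has a single stage.

Back to our question about the two new bonds: together, or one after the other? C3-C7 reaches half of its change at 67% of the stretch of the path in which the bonds change, and S6-C8 reaches half of its change at 54% of that stretch.

Then we turn to the closing part of the stretch, with the same two bonds in view: at 97% of the stretch of the path in which the bonds change the electronic energy at B3LYP-D3(BJ)/def2-SVP in the gas phase is 16.1 kcal/mol below the complex of the two partners, with C3-C7 at 1.69 Å (bond order 0.84), S6-C8 at 1.97 Å (0.91).

At 97% of that stretch the path is not yet at its end: the energy there lies 7.7 kcal/mol above the minimum at the product end of the path. The calculation gives a -23.8 kcal/mol reaction energy in electronic energy between the minima at the two ends of the path at B3LYP-D3(BJ)/def2-SVP in the gas phase. For steps of this kind the more reliable ωB97M-V/def2-TZVP puts the reaction energy about 10 kcal/mol lower than B3LYP-D3(BJ)/def2-SVP does, which would make it about -34 kcal/mol for this step.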